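In `CC(C)[C@@:9](C)([CH3:5])[O:8][CH:2]=[O:7]`, C9 carries an isopropyl group, a methyl group, the methyl carbon C5 and the ester oxygen O8, and O8 is joined to the formyl carbon C2, which carries the carbonyl oxygen O7. H5 sits on C5. The step as drawn is `CC(C)[C@@:9](C)([CH3:5])[O:8][CH:2]=[O:7]>>CC(C)[C:9](C)=[CH2:5].[O:8]=[CH:2][OH:7]`. The step drawn here, read from left to right, is an ester pyrolysis (syn elimination of an acid from a carboxylic or carbonic ester). The H5-O7 bond forms, the H5-C5 and C9-O8 bonds break, C5-C9 rises to a double bond, O8-C2 gains double-bond character and C2-O7 drops to a single bond. The reacting atoms form a ring of six atoms at the transition state.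

From the structures one would expect a polarized ring, with positive character on C9 and negative character on O8. The forecaster reasoned that the groups on C9 would stabilise this partial cation and lower the barrier. The forecaster expected no extra activation of a hydrogen on a methyl group, and it judged the pull from O7 adequate. The forecaster argued that the transition state should be easier to reach at a formyl carbon with no donating methyl group. For the reaction energy, the forecaster reasoned that one molecule would become two. The forecaster judged that the alkene pi bond should be weaker than the lost sigma bond. It expected the strong H5-O7 bond to repay part of that cost, and it concluded that the electronic reaction energy should be positive.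

What follows is electronic energy at ωB97M-V/def2-TZVP on geometries from B3LYP-D3(BJ)/def2-SVP in the gas phase wherever nothing else is named, with each barrier counted from the reactant at its lowest located minimum. The calculation assigns the saddle point a 43.0 kcal/mol barrier in electronic energy above the reactant at its lowest located minimum at ωB97M-V/def2-TZVP//B3LYP-D3(BJ)/def2-SVP in the gas phase. The blind forecast of 42.0 kcal/mol for the barrier in electronic energy above the reactant at its lowest located minimum at ωB97M-V/def2-TZVP//B3LYP-D3(BJ)/def2-SVP in the gas phase came out 1.0 kcal/mol too low, which counts as a hit. Next in line stands a 38.5 kcal/mol barrier in electronic energy with zero-point energy above the reactant at its lowest located minimum at ωB97M-V/def2-TZVP//B3LYP-D3(BJ)/def2-SVP in the gas phase. Enthalpy comes next, with a 38.7 kcal/mol barrier in enthalpy above the reactant at its lowest located minimum at ωB97M-V/def2-TZVP//B3LYP-D3(BJ)/def2-SVP in the gas phase. The free energy appears as a 37.9 kcal/mol barrier in free energy (harmonic, 1 atm) above the reactant at its lowest located minimum at ωB97M-V/def2-TZVP//B3LYP-D3(BJ)/def2-SVP in the gas phase. The treatment of the low modes comes in with a 38.1 kcal/mol barrier in free energy (low modes after Grimme, 1 atm) above the reactant at its lowest located minimum at ωB97M-V/def2-TZVP//B3LYP-D3(BJ)/def2-SVP in the gas phase. For dissolved species the standard state of a free energy is a reference concentration, set on the molar scale, in place of a reference pressure. The change of reference gives a 37.9 kcal/mol barrier in free energy (harmonic, 1 M) above the reactant at its lowest located minimum at ωB97M-V/def2-TZVP//B3LYP-D3(BJ)/def2-SVP in the gas phase. The series closes with a 38.1 kcal/mol barrier in free energy (low modes after Grimme, 1 M) above the reactant at its lowest located minimum at ωB97M-V/def2-TZVP//B3LYP-D3(BJ)/def2-SVP in the gas phase.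

The last question is where the step leads. The step ends with a reaction energy of 8.5 kcal/mol in electronic energy between the minima at the two ends of the path at ωB97M-V/def2-TZVP//B3LYP-D3(BJ)/def2-SVP in the gas phase. The path also carries a reaction energy of 7.4 kcal/mol in electronic energy between the minima at the two ends of the path at B3LYP-D3(BJ)/def2-SVP in the gas phase. The step also has a reaction energy of 18.4 kcal/mol in electronic energy between the separate, relaxed molecules of the two sides at ωB97M-V/def2-TZVP//B3LYP-D3(BJ)/def2-SVP in the gas phase. The blind forecast of 10.0 kcal/mol for the reaction energy in electronic energy between the separate, relaxed molecules of the two sides at ωB97M-V/def2-TZVP//B3LYP-D3(BJ)/def2-SVP in the gas phase came out 8.4 kcal/mol too low.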